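Start with the groups on and next to the reacting atoms, and read them off this drawing: `C/C(C1CCC1)=[C:2]1\[CH2:1][C:8](=O)[O:7]1>>CC(C1CCC1)=[C:2]=[CH2:1].O=[C:8]=[O:7]`. The step drawn here, read from left to right, is a loss of carbon dioxide from a 4-alkylidene beta-lactone to an allene.

You can see that the reactant carries two four-membered rings. One is the cyclobutyl group, which stands on no labelled atom: it is attached, beside a methyl group, to the unlabelled alkene carbon. The other ring is the lactone, and it holds all four labelled atoms, running C2, C1, C8, O7.

What sits on C2? That carbon bears no hydrogen. It has its double bond out of the ring, to the carbon with the methyl and cyclobutyl groups, and single bonds to C1 and O7. What sits on C1? Two hydrogens, and this methylene links C2 to C8. C8 is the carbonyl carbon: it bears a doubly bonded oxygen outside the ring and a single bond to the ring oxygen O7. O7 bears nothing beyond its two ring bonds, to C8 and C2.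

Which bonds change? Two bonds break, C1-C8 and O7-C2, and you will find them opposite each other in the ring. No new connection forms. The two remaining ring bonds, C1-C2 and C8-O7, each rise to a double bond.

What do you have on the right? C2 now has a double bond on each side, to C1 and to the carbon with the methyl and cyclobutyl groups, and C1 is a methylene end. C8 is the carbon of carbon dioxide, with O7 as its second doubly bonded oxygen.

Barriers from the reactant at its lowest located minimum, in electronic energy, in the gas phase, on geometries optimised at B3LYP-D3(BJ)/def2-SVP. The barrier of this step: 45.0 kcal/mol at B3LYP-D3(BJ)/def2-SVP; 48.7 kcal/mol at ωB97M-V/def2-TZVP; the move, +3.7 kcal/mol. The class's own record, 39 steps computed alike: a median move of +3.8 kcal/mol, eight of ten from +3.2 kcal/mol to +4.4 kcal/mol: this step lies inside that span. A next step of this class computed alike: its barrier at B3LYP-D3(BJ)/def2-SVP plus the class's median, give or take 0.6 kcal/mol, is what to expect at ωB97M-V/def2-TZVP: it held in eight of ten or more of these steps. For this step too the sum came within the allowance: 48.8 kcal/mol, 0.1 kcal/mol from its barrier at ωB97M-V/def2-TZVP; taken as it is, the barrier at B3LYP-D3(BJ)/def2-SVP misses that at ωB97M-V/def2-TZVP by 3.7 kcal/mol; this step is itself among the 39 steps counted.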